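Student: When someone quotes "the barrier" of this cycloaddition, which number do they mean?

Tutor: Begin with the drawn structures. In `[CH:8]#[N+:7][NH-:6]` a formally negative N6, which carries one hydrogen, is joined to a formally positive N7, and N7 is joined to C8, which also carries one hydrogen. In `C[C:5](C)=[CH:1]C#N` C1 bears the cyano group and a hydrogen, while C5 bears two methyl groups. C8-C1 forms and N6-C5 forms, so a ring closes in `C[C:5]1(C)[NH:6][N:7]=[CH:8][C@H:1]1C#N`. At the saddle point the reacting atoms form a ring of five atoms.

From the structures alone, the forecaster reasoned that a dipole of this kind should react readily. It reasoned that the cyano group on C1 would help the reaction along. The two methyl groups on C5 were expected to make the approach costlier than for an unsubstituted partner. The forecaster expected a strongly negative reaction energy, reasoning that pi bonds would be traded for two sigma bonds and that an energy-rich dipole would be consumed. It thought that the lost conjugation with the cyano group would trim that release somewhat.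

Now the convention: energies are given in electronic energy at ωB97M-V/def2-TZVP//B3LYP-D3(BJ)/def2-SVP in the gas phase, unless something else is named, and a barrier is counted from the separated molecules. On that footing the saddle point stands for an 8.3 kcal/mol barrier in electronic energy above the separated molecules at ωB97M-V/def2-TZVP//B3LYP-D3(BJ)/def2-SVP in the gas phase. Concerning that climb, the blind forecast of 12.0 kcal/mol for the barrier in electronic energy above the separated molecules at ωB97M-V/def2-TZVP//B3LYP-D3(BJ)/def2-SVP in the gas phase was 3.7 kcal/mol too high. The product side gives a -63.3 kcal/mol reaction energy in electronic energy between the separate, relaxed molecules of the two sides at ωB97M-V/def2-TZVP//B3LYP-D3(BJ)/def2-SVP in the gas phase. The blind forecast of -45.0 kcal/mol for the reaction energy in electronic energy between the separate, relaxed molecules of the two sides at ωB97M-V/def2-TZVP//B3LYP-D3(BJ)/def2-SVP in the gas phase was 18.3 kcal/mol too high.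

The same saddle point can be quoted in other kinds of energy. As the next kind, going from electronic energy to electronic energy with zero-point energy at B3LYP-D3(BJ)/def2-SVP in the gas phase raises the barrier, counted from the separated molecules, by 1.4 kcal/mol. The enthalpy of activation is the difference in heat content between the saddle point and the starting molecules, thermal terms included. For this step, going from electronic energy to enthalpy at B3LYP-D3(BJ)/def2-SVP in the gas phase moves the barrier, counted from the separated molecules, by 0.7 kcal/mol, which counts as about the same. The calculation then yields a 21.7 kcal/mol barrier in free energy (harmonic, 1 atm) above the separated molecules at ωB97M-V/def2-TZVP//B3LYP-D3(BJ)/def2-SVP in the gas phase. With the other treatment of soft vibrations one finds a 21.9 kcal/mol barrier in free energy (low modes after Grimme, 1 atm) above the separated molecules at ωB97M-V/def2-TZVP//B3LYP-D3(BJ)/def2-SVP in the gas phase. Changing the standard state leaves a 20.0 kcal/mol barrier in free energy (low modes after Grimme, 1 M) above the separated molecules at ωB97M-V/def2-TZVP//B3LYP-D3(BJ)/def2-SVP in the gas phase.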